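What would someone think on seeing only `C([CH3:1])[CH2:4][OH:2]` on one side and `C1[CH2:1][CH2:4]1` with `[OH2:2]` on the other? The forecaster pictured a hydroxyl oxygen reaching over to a hydrogen on the far carbon while the carbon that it leaves closes a small carbon ring. The forecaster reasoned that the hydroxyl group should be a poor leaving group when nothing assists it. It reasoned that the hydrogen on the far carbon should not be acidic. On both counts the forecaster expected a very high barrier.

What did it think of the geometry? The forecaster expected the hydrogen to sit roughly between its carbon and the oxygen, so that the carbon-hydrogen bond should be substantially stretched. The forecaster thought the carbon-oxygen bond should be largely broken, because the oxygen would have to have moved away for the two carbons to close. The forecaster argued that the saddle point should inherit the cost of the product's carbon ring, and it concluded that the transition state would be late.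

Before any number, what do the drawn structures themselves fix? In the reactant C1 is the methyl carbon and carries H1. C4 is the carbon that bears the hydroxyl oxygen O2, and one methylene group stands between C1 and C4. Between reactant and products, C4-C1 forms and O2-H1 forms. C1-H1 breaks and C4-O2 breaks. The four reacting atoms C1, H1, O2 and C4 make up a ring of four at the saddle point. The products are a carbon ring of three atoms and water.

The first thing to know is where the atoms stand at the saddle point. The calculation gives C4-C1 at 2.07 Å and O2-H1 at 1.39 Å and C1-H1 at 1.25 Å and C4-O2 at 2.33 Å at the transition state.

Distances alone do not tell what share of its change each bond has made, and that calls for a second measure, which has to be defined: bond orders are Wiberg bond orders in the IAO basis and charges are IAO charges, at B3LYP-D3(BJ)/def2-SVP on the data set's geometries. On the two breaking bonds: the bond order of C4-O2 at the transition state, 0.40, is smaller than that of C1-H1, 0.58. On the two forming bonds: the bond order of C4-C1 at the transition state, 0.31, and that of O2-H1, 0.30, are about the same. How far has each of the four come? For the breaking pair, C4-O2 has made 59% of its change in bond order at the transition state, and C1-H1 has made 40% of its change in bond order. For the forming pair, C4-C1 has made 31% of its change in bond order, and O2-H1 has made 33% of its change in bond order. Where does that put the four as a group? On average the four forming and breaking bonds stand at 41% of their change in bond order.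

Which atoms carry the charge in this ring of four? The calculation finds O2 with a charge of -0.78 e and C4 with a charge of -0.04 e. On the other side of the ring it finds C1 with a charge of -0.42 e and H1 with a charge of 0.24 e.

Now the energies, and here a sceptic asks what is counted and whose numbers they are. The convention is this: barriers are counted from the reactant as the data set optimised it on its own; unless something else is named they are given in electronic energy, in the gas phase, at B3LYP-D3/TZVP. The saddle point and the energies, at B3LYP-D3/TZVP, come from the RGD1 data set, which assigned the saddle point to this reaction with a trained classifier and reports no path followed from it at a DFT level; ours, on the data set's geometries, are the bond orders and charges, at B3LYP-D3(BJ)/def2-SVP.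

How high is the saddle point? The calculation gives a barrier of 96.0 kcal/mol in electronic energy at B3LYP-D3/TZVP in the gas phase (above the reactant as the data set optimised it on its own). How do the two sides compare? The calculation gives a 21.8 kcal/mol reaction energy in electronic energy at B3LYP-D3/TZVP in the gas phase (between the molecules of the two sides, each as the data set optimised it on its own). And the way back? For that direction it gives a reverse barrier of 74.2 kcal/mol in electronic energy at B3LYP-D3/TZVP in the gas phase (above the separate products, each as the data set optimised it on its own).

What remains is to go through the forecast item by item. On the height: the blind forecast of 87.0 kcal/mol for the barrier in electronic energy at B3LYP-D3/TZVP in the gas phase (above the reactant as the data set optimised it on its own) came out 9.0 kcal/mol too low. On the bond to hydrogen: the blind forecast of 1.38 Å for C1-H1 at the transition state came out 0.13 Å too long, which counts as a hit. On the bond to oxygen: the forecast of 1.98 Å for C4-O2 came out 0.35 Å too short. On the position of the saddle point: the blind forecast that the transition state would be late does not hold: this is a central transition state.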